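Three bonds have to form and two have to break in `C[CH:2]=[CH2:10].CC(C)[C:8](=[O:5])[O:3][OH:4]>>C[C@H:2]1[CH2:10][O:4]1.CC(C)[C:8]([OH:5])=[O:3]`: C10-O4, C2-O4 and H4-O5 form, while O4-H4 and O4-O3 break. The step drawn here, read from left to right, is an epoxidation of an alkene by a peracid (the Prilezhaev reaction). In `CC(C)[C:8](=[O:5])[O:3][OH:4]`, O4 is the terminal oxygen of the peroxy chain: it carries H4 and is bonded to O3, and O3 is bonded to C8, which also bears the carbonyl oxygen O5. In `[CH2:10]=[CH:2]C`, C2 and C10 are the two carbons of the double bond, and C2 carries the methyl group. O4 ends up bonded to both of these carbons, and H4 ends up on O5. In the same step, C10-C2 drops to a single bond. In the acid part, O3-C8 rises to a double bond and C8-O5 drops to a single bond. One product, `C[C@H]1CO1`, is a three-membered ring of two carbons and one oxygen; the other is the acid `CC(C)C(=O)O`.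

All of this passes through one saddle point. How high is it? From which starting point is its height counted, how does the number move when the energy is taken at another level on the same structures, and what does a continuum solvent do to it? Unless something else is named, barriers are counted from the separated molecules and given in electronic energy, in the gas phase, at ωB97M-V/def2-TZVP//B3LYP-D3(BJ)/def2-SVP. The calculation gives a barrier of 24.1 kcal/mol in electronic energy above the separated molecules at ωB97M-V/def2-TZVP//B3LYP-D3(BJ)/def2-SVP in the gas phase.

The two partners also meet in a complex, the minimum at the reactant end of the path, and this minimum offers a second starting point. The same saddle point also carries a barrier of 28.3 kcal/mol in electronic energy above the complex of the two partners at ωB97M-V/def2-TZVP//B3LYP-D3(BJ)/def2-SVP in the gas phase. How far apart do the two zeros lie at the level on which the structures were optimised? Counted from the complex of the two partners the barrier in electronic energy at B3LYP-D3(BJ)/def2-SVP in the gas phase is 6.3 kcal/mol higher than counted from the separated molecules. The depth of the complex is no sharp number here: in a double-zeta basis close partners borrow each other's basis functions, and that lowers both the complex and the transition state by a few kcal/mol against the separated molecules.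

Now the energy method changes while the structures stay. Keeping the structures of the saddle point and of the minima on both sides as B3LYP-D3(BJ)/def2-SVP gave them, the barrier in electronic energy above the separated molecules in the gas phase is 13.1 kcal/mol at B3LYP-D3(BJ)/def2-SVP, 11.2 kcal/mol at B3LYP-D3(BJ)/6-31G(d), 23.9 kcal/mol at ωB97X-D/def2-TZVP and 24.1 kcal/mol at ωB97M-V/def2-TZVP. Taken one at a time, in electronic energy in the gas phase, the change from B3LYP-D3(BJ)/def2-SVP to B3LYP-D3(BJ)/6-31G(d)//B3LYP-D3(BJ)/def2-SVP lowers the barrier, counted from the separated molecules, by 1.9 kcal/mol. Likewise, in electronic energy in the gas phase, the change from B3LYP-D3(BJ)/def2-SVP to ωB97X-D/def2-TZVP//B3LYP-D3(BJ)/def2-SVP raises the barrier, counted from the separated molecules, by 10.8 kcal/mol.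

The last setting is the medium around the molecules. For acetonitrile, at B3LYP-D3(BJ)/def2-SVP, in electronic energy, a conductor-like polarizable continuum model of acetonitrile in place of the gas phase lowers the barrier, counted from the separated molecules, by 2.6 kcal/mol, and at B3LYP-D3(BJ)/def2-SVP, in electronic energy, the SMD (solvation model based on density) continuum model of acetonitrile in place of the gas phase lowers the barrier, counted from the separated molecules, by 1.6 kcal/mol. For toluene, at B3LYP-D3(BJ)/def2-SVP, in electronic energy, a conductor-like polarizable continuum model of toluene in place of the gas phase lowers the barrier, counted from the separated molecules, by 1.3 kcal/mol, and at B3LYP-D3(BJ)/def2-SVP, in electronic energy, the SMD (solvation model based on density) continuum model of toluene in place of the gas phase moves the barrier, counted from the separated molecules, by 0.5 kcal/mol: the two values count as about the same.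

Where does the step lead? The path shows a reaction energy of -53.8 kcal/mol in electronic energy between the minima at the two ends of the path at B3LYP-D3(BJ)/def2-SVP in the gas phase. The step has a reaction energy of -53.5 kcal/mol in electronic energy between the minima at the two ends of the path at ωB97M-V/def2-TZVP//B3LYP-D3(BJ)/def2-SVP in the gas phase.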